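Start with the structures as drawn. In the diene `CO/[CH:4]=[CH:5]/[CH:1]=[CH2:9]` the chain runs C4, C5, C1, C9: the methoxy group sits on C4, and C9 is a bare methylene end. In the other partner, `O=C[C:6](Br)=[CH2:7]`, C6 carries both the bromine and the aldehyde group, and C7 is a bare methylene end.

Whichever way the two partners meet, C1-C5 rises to a double bond, while C9-C1, C5-C4 and C6-C7 each drop to a single bond. The reacting atoms form a ring of six atoms at the transition state, and in all four transition states the carbonyl of the aldehyde group is s-cis to the reacting C6-C7 double bond.

The fork lies in which carbons pair up. On the meta paths C9-C6 and C4-C7 form, giving `CO[C@H:4]1[CH:5]=[CH:1][CH2:9][C@@:6](Br)(C=O)[CH2:7]1` by the endo meta path and `CO[C@H:4]1[CH:5]=[CH:1][CH2:9][C@:6](Br)(C=O)[CH2:7]1` by the exo meta path. On the ortho paths C9-C7 and C4-C6 form, giving `CO[C@@H]1C=CCC[C@]1(Br)C=O` by the endo ortho path and `CO[C@@H]1C=CCC[C@@]1(Br)C=O` by the exo ortho path. Inside each pair the new bonds are the same, and endo and exo are the names that tell the two paths apart.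

The forecaster reasoned that the methoxy group would concentrate the diene's reactivity at C9. It reasoned that the aldehyde group would leave C7 as the most electrophilic site. The forecaster judged that joining C9 to C7 and C4 to C6 would be the best electronic match. The forecaster expected that the meta paths would sit above both ortho paths. It argued that the carbonyl of the aldehyde group should overlap with the developing pi system on an endo approach. The forecaster expected that endo would lie below exo in each pair.

For everything below, the level is ωB97M-V/def2-TZVP//B3LYP-D3(BJ)/def2-SVP in the gas phase and the energies are given in electronic energy, unless something else is named; a barrier is counted from the separated molecules. The blind forecast that the barriers would rise in the order the endo ortho path, the exo ortho path, the endo meta path and the exo meta path holds as far as the calculation tells them apart: in rising order of the barrier in electronic energy above the separated molecules at ωB97M-V/def2-TZVP//B3LYP-D3(BJ)/def2-SVP in the gas phase: the endo ortho path, 12.5 kcal/mol; the exo ortho path, 13.8 kcal/mol; the endo meta path, 17.5 kcal/mol, and the exo meta path, 18.5 kcal/mol, about the same.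

Take the two ortho paths side by side. The barrier in electronic energy above the separated molecules at ωB97M-V/def2-TZVP//B3LYP-D3(BJ)/def2-SVP in the gas phase of the endo ortho path lies 1.3 kcal/mol below that of the exo ortho path. In the calculation, the endo ortho path is favoured over the exo ortho path, of the paths computed. Across the two endo paths, the barrier in electronic energy above the separated molecules at ωB97M-V/def2-TZVP//B3LYP-D3(BJ)/def2-SVP in the gas phase of the endo ortho path lies 5.0 kcal/mol below that of the endo meta path. On the product side, in rising order of the reaction energy in electronic energy between the separate, relaxed molecules of the two sides at ωB97M-V/def2-TZVP//B3LYP-D3(BJ)/def2-SVP in the gas phase: the endo meta path, -44.2 kcal/mol, and the endo ortho path, -43.9 kcal/mol, and the exo meta path, -43.8 kcal/mol, about the same; the exo ortho path, -42.3 kcal/mol.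

Now the transition states themselves. The bond orders are of Wiberg's kind, in the IAO basis, at B3LYP-D3(BJ)/def2-SVP. The transition state is early in all four paths.

Start with the ortho pair. C9-C7 has made 47% of its change in bond order at the transition state of the endo ortho path, and C4-C6 has made 12% of its change in bond order. At the transition state of the endo ortho path, C9-C7 is further along than C4-C6. Turning to the exo ortho path, C9-C7 has made 48% of its change in bond order at the transition state of the exo ortho path, and C4-C6 has made 12% of its change in bond order. At the transition state of the exo ortho path, C4-C6 is less advanced than C9-C7.

Then the meta pair. On the endo meta path, C9-C6 has made 29% of its change in bond order at the transition state of the endo meta path, and C4-C7 has made 46% of its change in bond order. C4-C7 is further along than C9-C6 at the transition state of the endo meta path. Turning to the exo meta path, C9-C6 has made 30% of its change in bond order at the transition state of the exo meta path, and C4-C7 has made 44% of its change in bond order.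

How even is the bond making on each path? In rising order of the synchronicity at the transition state: the endo ortho path, 0.40, and the exo ortho path, 0.40, about the same; the endo meta path, 0.77, and the exo meta path, 0.80, about the same.

Last, one figure per path for the two forming bonds. For the ortho pair, the two forming bonds have made 30% of their change in bond order on average at the transition state of the endo ortho path, and the two forming bonds have made 30% of their change in bond order on average at the transition state of the exo ortho path. For the meta pair, the two forming bonds have made 38% of their change in bond order on average at the transition state of the endo meta path, and the two forming bonds have made 37% of their change in bond order on average at the transition state of the exo meta path.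

Does that mean share go along with the barrier here?

Among the four paths, in every pair that differs in both, the lower barrier in electronic energy above the separated molecules at ωB97M-V/def2-TZVP//B3LYP-D3(BJ)/def2-SVP in the gas phase goes with the smaller mean share of their change in bond order that the two forming bonds have made at the transition state; in one further pair the barrier differs though that share does not.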